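In `CC=[C:2]=[O:8]` the central carbon C2 is double-bonded to O8 and to a carbon that bears one methyl group and one hydrogen. In `CC[C:4](C)=[C:3]=O` the terminal carbon C4 bears a methyl group and an ethyl group and is double-bonded to C3, which in turn is double-bonded to the second oxygen. The reaction as drawn joins the two: `CC=[C:2]=[O:8].CC[C:4](C)=[C:3]=O>>C/C=[C:2]1\[O:8][C:3](=O)[C@@:4]1(C)CC`. As drawn, from left to right, this step is a [2+2] cycloaddition of two ketenes to a 4-alkylidene beta-lactone (the diketene type).

Which bonds have to change? The drawn product holds a ring of four atoms. That ring runs through C2, O8, C3 and C4. Two bonds form, C4-C2 and C3-O8. C4-C3 drops to a single bond, and C2-O8 drops to a single bond as well. Outside the ring, C2 stays double-bonded to the carbon with the methyl group. C3 keeps its carbonyl oxygen, and C4 keeps its methyl and ethyl groups, so C4 ends up bonded to four carbons. O8 now sits between C2 and C3.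

What should happen when the two partners meet? From the structures alone, one would expect the two new bonds to differ in character. The forecaster reasoned that the ethyl and methyl groups on C4 would push electron density toward that carbon. It reasoned that C2 would be the natural electrophilic site, being bonded to oxygen. The forecaster expected the carbon-carbon bond to lead, and it expected O8 to reach C3 only once charge had built up on O8. The forecaster pictured one transition state on a path that would run in two stages, the carbon-carbon stage and then the carbon-oxygen stage. The forecaster judged that the transition state would be central, with the leading bond only partly made and the second bond barely started. The forecaster expected the barrier to come from the bending of two cumulated double bonds and from the quaternary centre being built at C4.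

How does the calculation follow this path? What follows is electronic energy at B3LYP-D3(BJ)/def2-SVP in the gas phase wherever nothing else is named, with each barrier counted from the complex of the two partners. The bond orders are of Wiberg's kind, in the IAO basis. Two contacts are worth watching from here on, C4-C2 and C3-O8, each given by its length and its bond order. 26% into the stretch of the path in which the bonds change, the electronic energy at B3LYP-D3(BJ)/def2-SVP in the gas phase stands at 15.7 kcal/mol above the complex of the two partners; C4-C2 is 2.00 Å long (bond order 0.34), C3-O8 is 2.69 Å long (0.05).

Where on this stretch is the saddle point, and how high does it stand? The transition state lies at 45% of the stretch of the path in which the bonds change. The saddle point carries a barrier in electronic energy above the complex of the two partners at B3LYP-D3(BJ)/def2-SVP in the gas phase that comes to 19.1 kcal/mol. Beside it stands a barrier in electronic energy above the complex of the two partners at ωB97M-V/def2-TZVP//B3LYP-D3(BJ)/def2-SVP in the gas phase that comes to 18.9 kcal/mol. Turning to the height: the blind forecast of 27.0 kcal/mol for the barrier in electronic energy above the complex of the two partners at B3LYP-D3(BJ)/def2-SVP in the gas phase lies 7.9 kcal/mol over the calculated value. The blind forecast that the transition state would be central holds: judged by how far the bond changes have come, the transition state is central.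

Do C4-C2 and C3-O8 change together or one after the other? At the transition state, C3-O8 is less advanced than C4-C2. C4-C2 reaches half of its change at 33% of the stretch of the path in which the bonds change, and C3-O8 reaches half of its change at 72% of that stretch. On the sequence, the blind forecast that C4-C2 would change before C3-O8 along the path holds: along the path C4-C2 changes before C3-O8.

How many stages does the path have? The forecast that the path would run in two stages does not hold: the path has a single stage.

The next thing to look at is the carbon-oxygen contact that closes the ring. 76% into the stretch of the path in which the bonds change, the electronic energy at B3LYP-D3(BJ)/def2-SVP in the gas phase stands at 5.0 kcal/mol above the complex of the two partners; C4-C2 is 1.54 Å long (bond order 0.90), C3-O8 is 1.83 Å long (0.57). At 76% of that stretch the path is not yet at its end: the energy there lies 34.8 kcal/mol above the minimum at the product end of the path. The step as a whole has a reaction energy in electronic energy between the minima at the two ends of the path at B3LYP-D3(BJ)/def2-SVP in the gas phase that comes to -29.8 kcal/mol.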